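The methoxymethyl member: `COC/[N:2]=[C:4](\C)[O:9][C:7](C)=O>>COC[N:2]([C:4](C)=[O:9])[C:7](C)=O`. The cyclopentyl member: `C[C:7](=O)[O:9]/[C:4](C)=[N:2]/C1CCCC1>>C[C:7](=O)[N:2](C1CCCC1)[C:4](C)=[O:9]`.

The two reactions shown share their class: either one, taken from left to right as drawn, is a Mumm rearrangement.

The one change from the methoxymethyl member to the cyclopentyl member is the group on N2. Each reaction has a single molecule on the left-hand side: N2 is double-bonded to C4, C4 carries a methyl group, and O9 bridges C4 and the acetyl carbon C7. Each reaction also has a single molecule on the right-hand side, in which N2 carries two acetyl groups, bonded through C4 and C7. In both reactions the right-hand side has a new bond, N2-C7, which the left-hand side lacks, and O9-C7 is lost. C4-O9 rises to a double bond, and C4-N2 drops to a single bond. In the methoxymethyl member, N2 is bonded to a methylene carbon; that carbon carries an ether oxygen, and the oxygen carries a methyl group. In the cyclopentyl member, N2 is bonded to one carbon of a five-membered carbon ring. On each side of each reaction, the changed group sits directly on N2, an atom whose bonds change, and it is next to C4 on both sides and next to C7 on the right-hand side.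

For both members the reaction energy is taken between the reactant and the product, each at its lowest located minimum, right-hand side less left-hand side; the level B3LYP-D3(BJ)/def2-SVP and electronic energy are common to the four reaction energies; which member has the lower, that is the more negative, reaction energy is said only for differences above 1.0 kcal/mol; structures are not part of the comparison: reactants and products are the gas-phase ones in both media.

Taken in the gas phase, the reaction energy is -20.4 kcal/mol in the methoxymethyl member's case and -16.4 kcal/mol in the cyclopentyl member's: the methoxymethyl member is lower in reaction energy by 4.0 kcal/mol.

In a conductor-like polarizable continuum model of toluene the reaction energy of the methoxymethyl member is -20.5 kcal/mol and that of the cyclopentyl member -16.4 kcal/mol: the methoxymethyl member is lower in reaction energy by 4.1 kcal/mol.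

The cyclopentyl member's reaction energy less the methoxymethyl member's equals the energy of an exchange on paper, in which the cyclopentyl member's reaction runs forwards and the methoxymethyl member's backwards.

From the gas phase to the conductor-like model of toluene, -0.1 kcal/mol is the shift of the methoxymethyl member's reaction energy and 0.0 kcal/mol that of the cyclopentyl member's; that takes the difference from +4.0 kcal/mol to +4.1 kcal/mol: a change of 0.1 kcal/mol.

In this class, where 136 pairs of 109 reactions are counted, one reaction energy shifts by 0.5 kcal/mol and a pair's difference by 0.3 kcal/mol (median sizes); in eight pairs out of ten the difference changes by 0.6 kcal/mol at most; ranking is possible in the gas phase for 96 pairs: in the conductor-like model of toluene the ranking comes out the same in 93, opposite in none, too close to call in 3; this pair was itself counted.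

If a further pair from the class is to be judged, no correction is applied: the difference in the gas phase is taken over in the conductor-like model of toluene, and eight times out of ten that misses by 0.6 kcal/mol or less; the lower member stays the lower in 93 of 96 pairs that can be ranked; single reaction energies are shifted more, but less than twice as much: 0.5 kcal/mol against 0.3 kcal/mol in the median; the accuracy of the continuum model is not what these counts test.

This pair: a change of 0.1 kcal/mol in the difference, within the 0.6 kcal/mol that covers eight pairs in ten; and the methoxymethyl member keeps the lower reaction energy from the gas phase to the conductor-like model of toluene.

How often such an estimate holds was counted on some computed cases of the class; for further cases it may hold less often.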